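Which bonds have to be made here, and which broken? Read them off the labels: `C[C:5]#[N+:4][S-:2].C1CC[C:9](=[O:1])C1>>C[C:5]1=[N:4][S:2][C:9]2(CCCC2)[O:1]1`. As drawn, from left to right, this step is a 1,3-dipolar cycloaddition of a nitrile sulfide to a carbonyl group.

Take the two molecules one at a time. On the left you have a chain of four heavy atoms: a methyl carbon, C5, N4 and S2. What is on C5? The methyl group and, by a triple bond, N4. N4 carries the formal plus charge and is bonded to C5 and S2 and to nothing else. S2 is the end of the chain, bonded to N4 alone, and it carries the formal minus charge. The molecule is neutral overall, and its two reacting ends are C5 and S2.

The partner is cyclopentanone, a five-membered ring of carbon atoms. C9 is the carbonyl carbon, a ring member with two methylene neighbours, and O1, doubly bonded to it, stands outside the ring.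

Which atoms meet? Two bonds form: C5-O1 and S2-C9. Does any bond break outright? None does: every atom keeps its old neighbours, and what changes there is the bond order. C5-N4 drops from a triple to a double bond. O1-C9 drops to a single bond. Both formal charges are gone from the drawing.

What is new in the product? A five-membered ring of C5, N4, S2, C9 and O1. C5 now bears the methyl group, O1 and a double bond to N4. S2 stands between N4 and C9. C9 now bears O1, S2 and its two methylene neighbours, and it belongs to both rings, the new one and the carbon ring of the ketone.

Both barriers count from the separated molecules, at B3LYP-D3(BJ)/def2-SVP, with geometries and harmonic frequencies of that level, as ideal gases at 298.15 K and 1 atm each; in this class two molecules meet at the saddle point. A Gibbs free energy of activation adds to the electronic barrier the changes in zero-point energy, thermal enthalpy and, times minus the temperature, entropy. A correction of +11.6 kcal/mol leads from 4.4 kcal/mol in electronic energy to 16.0 kcal/mol in free energy. The entropy term alone comes to +10.9 kcal/mol: at the saddle point two molecules move as one unit, and free motion has turned into vibration. 42 reactions counted for the class: a median correction of +13.8 kcal/mol, four in five between +12.3 kcal/mol and +15.1 kcal/mol; here it lies under that range. For a further reaction of the class: its electronic barrier plus 13.8 kcal/mol, margin 1.5 kcal/mol: enough in at least four of five counted reactions. Here: 4.4 kcal/mol plus 13.8 kcal/mol makes 18.2 kcal/mol, against 16.0 kcal/mol computed: 2.2 kcal/mol apart, outside the margin.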